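Student: How high is the barrier of this rearrangement, and how does the number depend on the level it is quoted at?

Tutor: Begin with the bonds. In `CO[C:1](=[CH2:5])[O:8][CH2:4][C:6](N(C)C)=[CH2:9]` the bond C5-C9 forms, and the bond O8-C4 breaks. Around them the double bonds change places. C5-C1 drops to a single bond, and C1-O8 rises to a double bond, so the product `CO[C:1]([CH2:5][CH2:9][C:6](N(C)C)=[CH2:4])=[O:8]` carries a methyl ester. On the other side C6-C9 drops to a single bond, and C4-C6 rises to a double bond, so the dimethylamino group on C6 again stands on a carbon-carbon double bond. At the saddle point the reacting atoms C1, C5, C9, C6, C4 and O8 form a ring of six atoms, and its shape is a boat.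

The saddle point and the minima on both sides of it were optimised at B3LYP-D3(BJ)/def2-SVP in the gas phase. Every other level named below is a single point on those structures. What is open, then? How does the barrier differ when this level is exchanged for another one? What does the dispersion term contribute? And what are the barriers themselves?

An energy needs its convention: barriers are counted from the reactant at its lowest located minimum; unless something else is named they are given in electronic energy, in the gas phase, at B3LYP-D3(BJ)/def2-SVP.

Take the dispersion term as the opening item: at B3LYP-D3(BJ)/def2-SVP, in electronic energy, the D3(BJ) dispersion term lowers the barrier, counted from the reactant at its lowest located minimum, by 2.9 kcal/mol.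

Next comes the change to a different level with the basis set kept: in electronic energy in the gas phase, the change from B3LYP-D3(BJ)/def2-SVP to PBE0-D3(BJ)/def2-SVP//B3LYP-D3(BJ)/def2-SVP raises the barrier, counted from the reactant at its lowest located minimum, by 3.3 kcal/mol.

Two levels with the other basis set remain. For the one, in electronic energy in the gas phase, the change from B3LYP-D3(BJ)/def2-SVP to M06-2X/def2-TZVP//B3LYP-D3(BJ)/def2-SVP raises the barrier, counted from the reactant at its lowest located minimum, by 7.8 kcal/mol. For the other, in electronic energy in the gas phase, the change from B3LYP-D3(BJ)/def2-SVP to ωB97X-D/def2-TZVP//B3LYP-D3(BJ)/def2-SVP raises the barrier, counted from the reactant at its lowest located minimum, by 5.9 kcal/mol.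

Now to the barriers themselves, which a paper quotes each with its level beside it: keeping the structures of the saddle point and of the minima on both sides as B3LYP-D3(BJ)/def2-SVP gave them, the barrier in electronic energy above the reactant at its lowest located minimum in the gas phase is 24.8 kcal/mol at B3LYP-D3(BJ)/def2-SVP, 27.7 kcal/mol at B3LYP/def2-SVP, 32.7 kcal/mol at M06-2X/def2-TZVP, 28.2 kcal/mol at PBE0-D3(BJ)/def2-SVP and 30.7 kcal/mol at ωB97X-D/def2-TZVP.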